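Let us start with what the forecaster could see, and what not. It had the drawn reaction, `CC(O)[CH:1](C)C[CH2:7][OH:9]>>CC(O)[C:1]1(C)C[CH2:7]1.[OH2:9]`, the list of bonds that change, and the method that was going to be applied. It had no number from the calculation. You can read the same drawing yourself. The reactant `CC(O)[CH:1](C)C[CH2:7][OH:9]` carries a hydroxyl group on the methylene carbon C7. Two carbons further along the chain stands C1, which bears a methyl group, the carbon with the other hydroxyl group, and the hydrogen H1. What has to happen? C1-H1 breaks and C7-O9 breaks. C1-C7 forms and O9-H1 forms. The products are the cyclopropane `CC(O)[C:1]1(C)C[CH2:7]1` and water, `[OH2:9]`. At the saddle point the reacting atoms C1, H1, O9 and C7 make a ring of four atoms.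

How did the forecaster get from there to its guesses? The forecaster reasoned that water leaving an alcohol through a tight cyclic arrangement should cost a great deal of energy. It reasoned that the hydrogen transfer would be poorly aligned, and that O9 would have to leave a saturated carbon with no push from a neighbouring lone pair or pi system. The forecaster thought that closing a three-membered ring would add to the cost. It expected a little help at C1 from the alkyl groups there, and it expected none at the primary carbon C7. The forecaster judged that the products should lie above the reactant in energy, so it expected a late transition state. To the forecaster that meant a C7-O9 bond that would be largely broken and an O9-H1 bond that would be close to complete.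

Now to the optimised saddle point, one bond at a time. Where does the leaving oxygen stand? In the reactant you find a C7-O9 distance of 1.42 Å at the reactant end of the path, and the saddle point has a C7-O9 distance of 2.27 Å at the transition state. On this separation, the forecast of 2.05 Å for C7-O9 is 0.22 Å shorter than the calculated value. And the hydrogen on its way to O9? The structure shows an O9-H1 distance of 1.34 Å, against an O9-H1 distance of 0.97 Å at the product end of the path. The blind forecast of 1.25 Å for O9-H1 at the transition state is 0.09 Å shorter than the calculated value and counts as a hit. The other two bonds complete the ring: the geometry has a C1-H1 distance of 1.28 Å and a C1-C7 distance of 2.09 Å.

How high does all this lie? A word on conventions before the energy: the level is ωB97M-V/def2-TZVP//B3LYP-D3(BJ)/def2-SVP in the gas phase and the energies are given in electronic energy, unless something else is named; a barrier is counted from the minimum at the reactant end of the path. The climb from `CC(O)C(C)CCO` to the four-membered ring comes out as a barrier of 97.6 kcal/mol in electronic energy above the minimum at the reactant end of the path at ωB97M-V/def2-TZVP//B3LYP-D3(BJ)/def2-SVP in the gas phase. As to that height, the blind forecast of 80.0 kcal/mol for the barrier in electronic energy above the minimum at the reactant end of the path at ωB97M-V/def2-TZVP//B3LYP-D3(BJ)/def2-SVP in the gas phase lies 17.6 kcal/mol under the calculated value.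

Lengths tell you where the atoms are. How much bonding is left between them? For that you need one more convention: bond orders are Wiberg bond orders in the IAO basis and charges are IAO charges, at B3LYP-D3(BJ)/def2-SVP. Take the two breaking bonds: C7-O9 has covered 61% of the way to its product bond order at the transition state, and C1-H1 has covered 44% of the way to its product bond order. Then the two forming bonds: O9-H1 has covered 37% of the way to its product bond order, and C1-C7 has covered 30% of the way to its product bond order. Over the whole ring, on average the four forming and breaking bonds stand at 43% of their change in bond order. Where on the path does that place the saddle point? The blind forecast that the transition state would be late does not hold: the saddle point is central.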